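`Fc1ccccc1[C:1]#[N+:3][S-:6].COC[C:5]#[CH:7]>>COC[c:5]1[s:6][n:3][c:1](-c2ccccc2F)[cH:7]1`

`Fc1ccccc1[C:1]#[N+:3][S-:6].c1cc([C:5]#[CH:7])co1>>Fc1ccccc1-[c:1]1[n:3][s:6][c:5](-c2ccoc2)[cH:7]1`

As drawn, from left to right, either reaction is a 1,3-dipolar cycloaddition of a nitrile sulfide to an alkyne.

One group separates the two structures: the methoxymethyl member carries a methoxymethyl group on C5 of the alkyne, and the 3-furyl member carries a 3-furyl group on that carbon. The methoxymethyl group is a methylene bonded to C5, then an oxygen, then a methyl. The 3-furyl group is a five-membered ring of four carbons and one oxygen, joined to C5 through a ring carbon that is not bonded to the oxygen.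

The nitrile sulfide is common to both reactions. C1 bears a phenyl ring with a fluorine on the ring carbon next to the point of attachment. C1 is triple-bonded to N3, which carries the positive charge, and N3 is bonded to S6, which carries the negative charge. Each alkyne is terminal: C7 bears a hydrogen, and C5 bears the group that varies.

Two bonds form in each reaction, C1-C7 and S6-C5, and no bond is drawn as breaking. C1-N3 and C7-C5 are triple bonds in the reactants and ring bonds in the product. The varied group stands directly on a reacting atom: C5 is one end of the new bond S6-C5.

Each product is an isothiazole, a five-membered ring of S6, N3, C1, C7 and C5. The fluorophenyl ring stands on C1, a hydrogen on C7, and the varied group on C5, next to S6.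

The zero of both barriers is the separated molecules; the energies in both media rest on the geometries optimised in the gas phase; the numbers compared are electronic energies at B3LYP-D3(BJ)/def2-SVP; at 1.0 kcal/mol or less a gap counts as too close to call.

In the gas phase the calculation gives 5.5 kcal/mol for the methoxymethyl member and 7.7 kcal/mol for the 3-furyl member: the methoxymethyl member has the lower one, by 2.2 kcal/mol.

The barriers in a conductor-like polarizable continuum model of acetonitrile are 7.8 kcal/mol for the methoxymethyl member and 9.8 kcal/mol for the 3-furyl member: the two lie 2.0 kcal/mol apart, and the methoxymethyl member has the lower barrier.

From the gas phase to the conductor-like model of acetonitrile the methoxymethyl member's barrier moves by +2.3 kcal/mol and the 3-furyl member's by +2.1 kcal/mol; with its sign, as the 3-furyl member's barrier less the methoxymethyl member's, the gap reads +2.2 kcal/mol and then +2.0 kcal/mol: a move of 0.2 kcal/mol.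

With 312 pairs of 247 reactions of this class counted, the median size of a barrier's move is 2.4 kcal/mol, that of a gap's move 0.2 kcal/mol; 0.6 kcal/mol or less holds for eight of ten gaps; of the 99 pairs whose gap is called in the gas phase, the order is kept in the conductor-like model of acetonitrile by 75, turned round by none and too close to call for 24; the count holds this pair too.

Should a further pair of this class come up, take the gap in the gas phase as the estimate of the gap in the conductor-like model of acetonitrile, usually to within 0.6 kcal/mol; a barrier by itself moves by 2.4 kcal/mol in the median, at least twice as far as a gap (0.2 kcal/mol); how true the continuum model is lies outside these numbers.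

This pair's own move of the gap, 0.2 kcal/mol, lies within the 0.6 kcal/mol of eight in ten; and the order stands: the lower barrier is the methoxymethyl member's in the gas phase and in the conductor-like model of acetonitrile.

How often such an estimate holds was counted on some computed cases of the class; for further cases it may hold less often.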